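What could the forecaster see, and what not? It had the structures, the bonds that change, the level and the medium, and it had no number from the calculation. The step as drawn is `COC(OC)[C:2]1=[CH:4][C@H:9](OC)[C:3]1=O>>COC(OC)[C:2](/[CH:4]=[CH:9]\OC)=[C:3]=O`. As drawn, from left to right, this step is an electrocyclic ring opening of a cyclobutenone to a vinylketene.

The drawing settles some things at once. The reactant holds a four-membered ring. C3 carries the carbonyl oxygen, C9 is the saturated ring carbon with a methoxy group, C2 and C4 share the ring double bond, and C2 bears the dimethoxymethyl group. C3-C9 breaks. C3-C2 rises to a double bond, C4-C9 rises to a double bond, and C2-C4 drops to a single bond.

The drawing leaves open how much this costs and what the highest point of the path looks like. The forecaster reasoned that the methoxy group on C9 would push electron density into the stretching bond and lower the barrier. It argued that the inward turn of this group in the product would be the disfavoured twist, since the oxygen lone pair would then overlap with the filled part of the breaking bond. The forecaster expected the dimethoxymethyl group on C2 to act as a spectator. It concluded that the barrier would lie above that of the unsubstituted ring. The forecaster judged that C3-C9 would be stretched past its single-bond length and still short of a nonbonded separation. It pictured a central transition state, with the twist and the straightening of the ketene unit unfinished.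

Testing any of this takes the computed path. The level is B3LYP-D3(BJ)/def2-TZVP//B3LYP-D3(BJ)/def2-SVP in the gas phase and the energies are given in electronic energy, unless something else is named; a barrier is counted from the minimum at the reactant end of the path.

How high is the climb? The calculation gives a barrier of 31.1 kcal/mol in electronic energy above the minimum at the reactant end of the path at B3LYP-D3(BJ)/def2-TZVP//B3LYP-D3(BJ)/def2-SVP in the gas phase. The blind forecast of 31.0 kcal/mol for the barrier in electronic energy above the minimum at the reactant end of the path at B3LYP-D3(BJ)/def2-TZVP//B3LYP-D3(BJ)/def2-SVP in the gas phase came out 0.1 kcal/mol too low, which counts as a hit. For the two ends of the path, the computed energies give a -8.2 kcal/mol reaction energy in electronic energy between the minima at the two ends of the path at B3LYP-D3(BJ)/def2-TZVP//B3LYP-D3(BJ)/def2-SVP in the gas phase.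

And how stretched is the breaking bond at the top? The optimised reactant has a C3-C9 distance of 1.58 Å at the reactant end of the path, and the path then arrives at a C3-C9 distance of 2.11 Å at the transition state. The forecast of 2.15 Å for C3-C9 came out 0.04 Å too long, which counts as a hit.

A distance leaves open how far the electrons have moved, and that needs two further measures. By bond order is meant the Wiberg bond order in the IAO basis, by charge the IAO charge, at B3LYP-D3(BJ)/def2-SVP. What happens at the two ends of the breaking bond? The reactant has C3 with a charge of 0.34 e at the reactant end of the path and C9 with a charge of 0.04 e. The path then brings C3 with a charge of 0.36 e at the transition state and C9 with a charge of 0.00 e.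

What of the four bonds themselves? For the one that breaks, the calculation finds C3-C9 with a bond order of 0.41. The three that shift in order show C3-C2 with a bond order of 1.31, C4-C9 with a bond order of 1.28 and C2-C4 with a bond order of 1.40. C3-C9 has made 56% of its change in bond order. Does the path pause anywhere on the way? Along the path the bonds change in one stage. As to where the saddle point stands along that path, the blind forecast that the transition state would be central holds: this is a central transition state.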